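Start with what sits on the ring. The reactant `C[c:1]1o[n:4][c:3](N)[c:2]1C` is a five-membered ring holding one oxygen and one nitrogen side by side. C1 is bonded to the ring oxygen and carries a methyl group. C2, next to it, carries the second methyl group. C3 bears the amino group and is bonded to N4, and N4 is bonded to the oxygen, which completes the ring. C1 and N4 are thus the two neighbours of the oxygen.

In the product `C[C:1]12O[N:4]1[C:3](N)=[C:2]2C` a new bond C1-N4 forms across the ring. With the oxygen, these two atoms now make a three-membered ring. C1, N4, C3 and C2 make a four-membered ring that shares the new bond with it. As drawn, C1-C2 drops to a single bond, C3-C2 rises to a double bond, and C3-N4 drops to a single bond. Nothing is added and nothing leaves; product and reactant are isomers.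

What would one expect from the drawings alone? The forecaster reasoned that the flat conjugated ring would be given up and that two small rings would appear at once. It reasoned that the product should therefore lie well above the reactant in energy. The forecaster thought that the methyl groups and the amino group would do little to help. It expected C1 and N4 to be largely pyramidal before the new bond could pay anything back, so the transition state should look like the product and come late. The forecaster argued that a single bond closing in one motion should leave no room for a plateau, so the path should have one stage. From these costs the forecaster expected a very high barrier.

Now the path itself, from the reactant end. Two conventions are needed for it: unless something else is named, an energy here is an electronic energy at B3LYP-D3(BJ)/def2-SVP in the gas phase, and a barrier is counted from the minimum at the reactant end of the path, and bond orders are Wiberg bond orders in the IAO basis.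

The thing to watch is the gap between C1 and N4 across the oxygen. Near the start, at 4% of the stretch of the path in which the bonds change the electronic energy at B3LYP-D3(BJ)/def2-SVP in the gas phase is 88.7 kcal/mol above the minimum at the reactant end of the path, with C1-N4 at 1.95 Å (bond order 0.19).

How high is the top? The calculation gives a barrier of 91.6 kcal/mol in electronic energy above the minimum at the reactant end of the path at B3LYP-D3(BJ)/def2-SVP in the gas phase. On the same geometries it gives a barrier of 88.7 kcal/mol in electronic energy above the minimum at the reactant end of the path at ωB97M-V/def2-TZVP//B3LYP-D3(BJ)/def2-SVP in the gas phase. On the height, the blind forecast of 70.0 kcal/mol for the barrier in electronic energy above the minimum at the reactant end of the path at B3LYP-D3(BJ)/def2-SVP in the gas phase came out 21.6 kcal/mol too low.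

Where on the path does that top stand? The calculation says that the transition state comes at 23% of the stretch of the path in which the bonds change. On the position, the blind forecast that the transition state would be late does not hold: judged by how far the bond changes have come, the transition state is early.

Beyond the top, look again at the same pair of atoms, midway through the stretch: at 50% of the stretch of the path in which the bonds change the electronic energy at B3LYP-D3(BJ)/def2-SVP in the gas phase is 88.0 kcal/mol above the minimum at the reactant end of the path, with C1-N4 at 1.75 Å (bond order 0.67).

One question is left, namely whether the changes of the four bonds come in a single sweep or in separate portions. On the shape of the path, the blind forecast that the path would run in one stage holds: along the path the bonds change in one stage.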